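Notes to self on `C=[C:8]1[C:7](N)=[N:4]C=[C:1]1C>>C=[C:8]=[C:7](N)[N:4]1C=[C:1]1C`. On seeing the structures, the forecaster thought of a ring contraction. The forecaster pictured C1 shifting from C8 to N4 across the imine carbon C7.

What the drawings show, free of any opinion. The reactant `C=[C:8]1[C:1](C)=C[N:4]=[C:7]1N` is a five-membered ring with a methylene group outside the ring on C8, an amino group on C7 and a methyl group on C1. In the product `C=[C:8]=[C:7](N)[N:4]1C=[C:1]1C` N4 sits in a three-membered ring with C1 and the carbon next to it, and that small ring keeps a carbon-carbon double bond. The ring bond C8-C1 breaks, and C1-N4 forms. C7-C8 rises to a double bond, and C7-N4 drops to a single bond. So C8 ends up in the middle of two cumulated double bonds, and C7 carries both the amino group and N4.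

Now the forecaster's reasoning. The forecaster judged the product side to be very unfavourable, and it reasoned that an unsaturated three-membered nitrogen ring would be costly in energy. The forecaster thought that the amino group on C7 could not make up for this. The forecaster assumed that the reactant would be comfortably conjugated. It reasoned that the step should therefore cost a great deal of energy. From there the forecaster inferred that the transition state should lie late and look like the product. The new bond to nitrogen was expected to stand somewhat beyond a normal single bond, and the old carbon-carbon bond was expected to be stretched to the point of being essentially gone. The forecaster argued that the barrier would have to exceed the energy cost of the reaction, and it expected a very high value for a sigma-bond shift through a constrained geometry.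

On to the calculation, geometry to begin with. At the saddle point the reacting atoms C1, N4, C7 and C8 form a ring of four atoms, and the structure has a single imaginary frequency of 439i cm-1. For the bond to nitrogen, the optimised structure has C1-N4 at 1.89 Å at the transition state, to be set beside C1-N4 at 1.49 Å at the product end of the path. The blind forecast of 1.75 Å for C1-N4 at the transition state came out 0.14 Å too short, which counts as a hit. The bond that opens the ring starts as C8-C1 at 1.47 Å at the reactant end of the path, and the saddle point shows C8-C1 at 2.44 Å at the transition state. On that distance, the forecast of 2.15 Å for C8-C1 came out 0.29 Å too short.

Next question: how far have the bonds come in electronic terms? A convention for my later self: charges are IAO charges and bond orders are Wiberg bond orders in the IAO basis. The analysis finds C1-N4 with a bond order of 0.65 at the transition state and C8-C1 with a bond order of 0.20. The two bonds that only change order appear as C7-C8 with a bond order of 1.54 and C7-N4 with a bond order of 1.17. Counted as progress, C1-N4 stands at 71% of its change in bond order, and C8-C1 stands at 83% of its change in bond order. The two forming and breaking bonds have made 77% of their change in bond order on average, and the same analysis reports a synchronicity of 0.92 at the transition state. Along the path the bonds change in one stage. As for where the saddle point sits, the blind forecast that the transition state would be late holds: the transition state is late.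

Charges, each next to its reactant value. The migrating carbon goes from C1 with a charge of -0.07 e at the reactant end of the path to C1 with a charge of 0.07 e at the transition state. The carbon it leaves goes from C8 with a charge of -0.02 e at the reactant end of the path to C8 with a charge of -0.15 e at the transition state. The nitrogen goes from N4 with a charge of -0.39 e at the reactant end of the path to N4 with a charge of -0.29 e at the transition state.

A word on the motion at the saddle point: C1-N4 makes up 74% of the stretching of the two forming and breaking bonds in the imaginary mode, and C8-C1 makes up 26% of the stretching of the two forming and breaking bonds in the imaginary mode.

Energies come at the end. Convention: the level is B3LYP-D3(BJ)/def2-SVP in the gas phase and the energies are given in electronic energy, unless something else is named; a barrier is counted from the minimum at the reactant end of the path. Between reactant and product the calculation finds a 99.3 kcal/mol reaction energy in electronic energy between the minima at the two ends of the path at B3LYP-D3(BJ)/def2-SVP in the gas phase. The climb to the saddle point is a barrier in electronic energy above the minimum at the reactant end of the path at B3LYP-D3(BJ)/def2-SVP in the gas phase that comes to 118.3 kcal/mol. The blind forecast of 68.0 kcal/mol for the barrier in electronic energy above the minimum at the reactant end of the path at B3LYP-D3(BJ)/def2-SVP in the gas phase came out 50.3 kcal/mol too low.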